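Here is the problem as it is set. We take the step `C=[CH:9][CH:5](C#N)[CH2:3][OH:7]>>C=[CH:9][OH:7].N#C[CH:5]=[CH2:3]`, in which one molecule falls apart into two. We are asked how high the barrier is and what kind of transition state it has. On the convention for the answer: the level is B3LYP-D3/TZVP in the gas phase and the energies are given in electronic energy, unless something else is named; a barrier is counted from the reactant as the data set optimised it on its own. The saddle point and the energies, at B3LYP-D3/TZVP, come from the RGD1 data set, which assigned the saddle point to this reaction with a trained classifier and reports no path followed from it at a DFT level; ours, on the data set's geometries, are the bond orders and charges, at B3LYP-D3(BJ)/def2-SVP.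

Let us read the structures. In the reactant `C=[CH:9][CH:5](C#N)[CH2:3][OH:7]`, C5 carries the cyano group, the vinyl group through C9, and the hydroxymethyl arm made of C3 and O7. The products are `C=[CH:9][OH:7]` and `N#C[CH:5]=[CH2:3]`. In the products O7 sits on C9, so C9-O7 forms. The two fragments are separate molecules, so C9-C5 breaks, and O7-C3 breaks as well. C5-C3 rises to a double bond. The four reacting atoms, C9, C5, C3 and O7, make a ring of four atoms at the saddle point.

What would one say without a computer? The forecaster reasoned that orbital overlap around so small a ring should be poor. It reasoned that the carbon-carbon bond to be cut is a strong one, so the barrier should be high. The forecaster thought that the cyano group could take up negative charge on C5, and, mistakenly, that the vinyl group could spread positive charge from C9; that carbon is vinylic, not allylic, so the π bond cannot delocalise a charge left there. The forecaster argued that this polar character should make the barrier smaller than in a plain hydrocarbon case. It reasoned that the same stabilisation should make the cleavage of C9-C5 the leading motion, with that bond greatly stretched. The forecaster pictured O7 as hanging on to C3 while it begins to bond to C9, so O7-C3 was expected to be the less stretched of the two.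

Now the geometry. The calculation gives C9-O7 at 1.63 Å and C9-C5 at 2.07 Å and O7-C3 at 1.60 Å at the transition state. On the carbon-carbon distance: the forecast of 2.20 Å for C9-C5 is 0.13 Å longer than the calculated value and counts as a hit. On the carbon-oxygen distance: the forecast of 1.95 Å for O7-C3 is 0.35 Å longer than the calculated value.

Next we ask how much bonding is left in each contact. For that we need a definition: bond orders are Wiberg bond orders in the IAO basis and charges are IAO charges, at B3LYP-D3(BJ)/def2-SVP on the data set's geometries. On the two breaking bonds: the bond order of O7-C3 at the transition state, 0.70, is larger than that of C9-C5, 0.44. The new bond appears as C9-O7 with a bond order of 0.64 at the transition state, and the ring's fourth side as C5-C3 with a bond order of 1.13. On the shares of change: C9-O7 has made 59% of its change in bond order, C9-C5 has made 56% of its change in bond order, and O7-C3 has made 30% of its change in bond order. On the two bonds at oxygen: C9-O7 is further along than O7-C3 at the transition state. The calculation also gives a synchronicity of 0.81 at the transition state.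

How is the charge distributed over the ring? The calculation puts a charge of -0.32 e on C5 at the transition state and a charge of 0.05 e on C9. Oxygen carries a charge of -0.36 e on O7.

Where does the saddle point stand between the two sides? On the average: the three forming and breaking bonds have made 48% of their change in bond order on average. On its position: this is a central transition state.

Finally the energies. The calculation gives a barrier in electronic energy at B3LYP-D3/TZVP in the gas phase (above the reactant as the data set optimised it on its own) that comes to 78.5 kcal/mol. On the height: the blind forecast of 62.0 kcal/mol for the barrier in electronic energy at B3LYP-D3/TZVP in the gas phase (above the reactant as the data set optimised it on its own) lies 16.5 kcal/mol under the calculated value. For the two sides the calculation gives a 17.0 kcal/mol reaction energy in electronic energy at B3LYP-D3/TZVP in the gas phase (between the molecules of the two sides, each as the data set optimised it on its own). The way back has a 61.5 kcal/mol reverse barrier in electronic energy at B3LYP-D3/TZVP in the gas phase (above the separate products, each as the data set optimised it on its own).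

Answer: a barrier of 78.5 kcal/mol in electronic energy at B3LYP-D3/TZVP in the gas phase (above the reactant as the data set optimised it on its own); a central transition state.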